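Look at the two structures with me, and take the forecaster's first thought as your own for a moment. The forecaster reasoned that the reactant holds one long conjugated chain of vinyl group, ketone and enamine. It reasoned that the product gives this chain up for a ketene and a saturated carbon, so the climb was expected to be costly.

What do the drawings themselves say? The reactant is `C=[CH:8][C:6](=O)/[CH:3]=[CH:2]\N` and the product is `C=[CH:8][C@@H:2](N)[CH:3]=[C:6]=O`. C8 is the inner carbon of the vinyl group. C6-C8 breaks and C2-C8 forms. C2 bears the amino group on both sides. The reacting atoms C8, C6, C3 and C2 make a ring of four atoms at the saddle point.

Which features did the forecaster count as help? The forecaster mistakenly thought that the amino group would let C2 act as the nucleophilic end; in this enamine that end is C3, and C2 is the electrophilic one. It reasoned that the carbonyl oxygen could take up charge where the bond to C6 gives out. The forecaster judged that a vinyl group should migrate with less cost than a plain alkyl group would. Against this, the forecaster held that a shift of this four-centre kind should stay expensive, and the guessed barrier was weighed from both sides.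

And the geometry? The forecaster pictured the migrating carbon as a bridge between the two termini, so both changing bonds were expected to be stretched. The transition state itself was guessed to be central.

Now to the calculation, beginning with the distances. The saddle point shows 1.99 Å for C2-C8 and 1.81 Å for C6-C8 at the transition state. To speak of how far the bonds have changed you need a definition: by bond order is meant the Wiberg bond order in the IAO basis, by charge the IAO charge, at B3LYP-D3(BJ)/def2-SVP on the data set's geometries. At the saddle point the calculation gives a bond order of 0.46 for C2-C8 at the transition state and a bond order of 0.55 for C6-C8. How far has each come? On that: C2-C8 has made 45% of its change in bond order, and C6-C8 has made 47% of its change in bond order. The two flanking bonds of the ring show a bond order of 1.51 for C6-C3 and a bond order of 1.07 for C3-C2. The calculation also gives a synchronicity of 0.99 at the transition state.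

How high is the saddle point? A convention comes with the answer: unless something else is named, an energy here is an electronic energy at B3LYP-D3/TZVP in the gas phase, and a barrier is counted from the reactant as the data set optimised it on its own. The energies are the RGD1 data set's own, at B3LYP-D3/TZVP; the set assigned the saddle point to this reaction with a trained classifier and reports no path followed from it at a DFT level; bond orders and charges are ours, at B3LYP-D3(BJ)/def2-SVP on the data set's geometries. The calculation gives a 73.4 kcal/mol barrier in electronic energy at B3LYP-D3/TZVP in the gas phase (above the reactant as the data set optimised it on its own). For the two sides it gives a reaction energy of 24.6 kcal/mol in electronic energy at B3LYP-D3/TZVP in the gas phase (between the molecules of the two sides, each as the data set optimised it on its own). For the way back it gives a 48.8 kcal/mol reverse barrier in electronic energy at B3LYP-D3/TZVP in the gas phase (above the product as the data set optimised it on its own).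

Now take the guesses one by one. On the barrier: the blind forecast of 42.0 kcal/mol for the barrier in electronic energy at B3LYP-D3/TZVP in the gas phase (above the reactant as the data set optimised it on its own) came out 31.4 kcal/mol too low. On the new bond: the blind forecast of 2.15 Å for C2-C8 at the transition state came out 0.16 Å too long. On the bond that is given up: the forecast of 2.05 Å for C6-C8 came out 0.24 Å too long. On the look of the saddle point: the blind forecast that the transition state would be central holds: this is a central transition state.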